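`O=[C:9]([CH:4]=[N+:5]=[N-:1])[CH2:6]CBr`

I start with what is drawn. C4 carries one hydrogen and the diazo unit, N5 and N1, and it is bonded to the carbonyl carbon C9. C9 holds the oxygen and, on its other side, the methylene carbon C6. C6 begins a two-carbon chain, and the second carbon of that chain carries the bromine.

I write the step out: `O=[C:9]([CH:4]=[N+:5]=[N-:1])[CH2:6]CBr>>[N:1]#[N:5].O=[C:9]=[CH:4][CH2:6]CBr`.

As drawn, from left to right, this step is a Wolff rearrangement.

Now I go through the bonds. C4-N5 breaks. C6-C9 breaks. C6-C4 forms. C9-C4 rises to a double bond. N5-N1 is a triple bond in `N#N`. The other product is `O=C=CCCBr`, and I see no change at the bromine.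

The saddle point and the minima on both sides were optimised at B3LYP-D3(BJ)/def2-SVP in gas phase. Every other level here is a single-point energy on those geometries. Two things are open. How high is this saddle point? How far does that number differ from level to level?

Unless something else is named, an energy here is an electronic energy at B3LYP-D3(BJ)/def2-SVP in the gas phase, and a barrier is counted from the reactant at its lowest located minimum. I take my reference from there. The calculation gives a barrier of 44.7 kcal/mol in electronic energy above the reactant at its lowest located minimum at B3LYP-D3(BJ)/def2-SVP in the gas phase.

Next I take out the dispersion term. What remains is a barrier of 43.9 kcal/mol in electronic energy above the reactant at its lowest located minimum at B3LYP/def2-SVP//B3LYP-D3(BJ)/def2-SVP in the gas phase.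

Now I switch functional and basis set at once. Here the computed value is a barrier of 43.4 kcal/mol in electronic energy above the reactant at its lowest located minimum at PBE0-D3(BJ)/def2-TZVP//B3LYP-D3(BJ)/def2-SVP in the gas phase.

I switch the functional once more and keep that basis set. This step then has a barrier of 34.5 kcal/mol in electronic energy above the reactant at its lowest located minimum at ωB97M-V/def2-TZVP//B3LYP-D3(BJ)/def2-SVP in the gas phase.

Now the whole step, from the reactant to the two products. I begin with a reaction energy in electronic energy between the separate, relaxed molecules of the two sides at B3LYP-D3(BJ)/def2-SVP in the gas phase that comes to -21.9 kcal/mol. Next stands a reaction energy in electronic energy between the separate, relaxed molecules of the two sides at B3LYP/def2-SVP//B3LYP-D3(BJ)/def2-SVP in the gas phase that comes to -24.9 kcal/mol. The remaining two entries are a reaction energy in electronic energy between the separate, relaxed molecules of the two sides at PBE0-D3(BJ)/def2-TZVP//B3LYP-D3(BJ)/def2-SVP in the gas phase that comes to -23.5 kcal/mol, and a reaction energy in electronic energy between the separate, relaxed molecules of the two sides at ωB97M-V/def2-TZVP//B3LYP-D3(BJ)/def2-SVP in the gas phase that comes to -32.8 kcal/mol.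

Back to the saddle point, for the differences, in the same order of levels. What does the dispersion term do to the barrier? At B3LYP-D3(BJ)/def2-SVP, in electronic energy, the D3(BJ) dispersion term moves the barrier, counted from the reactant at its lowest located minimum, by 0.7 kcal/mol, which counts as about the same.

I move on to the new functional and basis set. Set against B3LYP-D3(BJ)/def2-SVP, PBE0-D3(BJ)/def2-TZVP//B3LYP-D3(BJ)/def2-SVP lowers the barrier, counted from the reactant at its lowest located minimum, by 1.2 kcal/mol, both in electronic energy in the gas phase.

One level remains. Set against B3LYP-D3(BJ)/def2-SVP, ωB97M-V/def2-TZVP//B3LYP-D3(BJ)/def2-SVP lowers the barrier, counted from the reactant at its lowest located minimum, by 10.2 kcal/mol, both in electronic energy in the gas phase.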